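How can one saddle point carry several barriers, and which of them am I meant to quote?

Start with the drawing: `CC[S@@:3](=O)[O:1][CH2:9][C:6]#[C:2]C#N>>CC[S@@:3](=O)(=[O:1])[C:2](C#N)=[C:6]=[CH2:9]`. On the left, S3 carries an ethyl group and an oxo oxygen, and it is tied through O1 to the methylene carbon C9. C9 sits on the alkyne carbon C6, and the other alkyne carbon, C2, carries the cyano group. On the right, sulfur is bonded to C2, which still holds the cyano group, and O1 is attached to sulfur alone. C2, C6 and C9 now make up an allene, with C9 as its methylene end. Reading across, C2-S3 forms and C9-O1 breaks. C2-C6 drops to a double bond, C6-C9 rises to a double bond, and O1-S3 rises to a double bond as well. At the transition state, the reacting atoms form a ring of five atoms. As drawn, from left to right, this step is a [2,3] rearrangement of a propargyl sulfinate to an allenyl sulfone.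

Now your question can be split into parts. How high does the saddle point stand? From which point is that height counted? And what becomes of it when the geometries stay put and the level changes?

Every energy needs a stated convention, so here is ours. What follows is electronic energy at ωB97M-V/def2-TZVP on geometries from B3LYP-D3(BJ)/def2-SVP in the gas phase, with each barrier counted from the reactant at its lowest located minimum, wherever nothing else is named. For this step, the calculation arrives at a barrier that comes to 28.0 kcal/mol in electronic energy above the reactant at its lowest located minimum at ωB97M-V/def2-TZVP//B3LYP-D3(BJ)/def2-SVP in the gas phase.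

Next, the starting point of the count. The path itself begins at a minimum at its reactant end, and that minimum is a starting point of its own. The same saddle point then shows a barrier that comes to 27.5 kcal/mol in electronic energy above the minimum at the reactant end of the path at ωB97M-V/def2-TZVP//B3LYP-D3(BJ)/def2-SVP in the gas phase.

Now hold the geometries and vary the level. The barrier in electronic energy above the reactant at its lowest located minimum in the gas phase, always with the saddle point and the minima on both sides as optimised at B3LYP-D3(BJ)/def2-SVP, comes to 35.2 kcal/mol at B3LYP-D3(BJ)/def2-SVP, 34.5 kcal/mol at B3LYP/6-31G(d), 30.6 kcal/mol at PBE0-D3(BJ)/def2-SVP, 28.4 kcal/mol at ωB97X-D/def2-TZVP and 28.0 kcal/mol at ωB97M-V/def2-TZVP.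

Each of these can also be set beside the level that produced the geometries. Set against B3LYP-D3(BJ)/def2-SVP, B3LYP/6-31G(d)//B3LYP-D3(BJ)/def2-SVP moves the barrier, counted from the reactant at its lowest located minimum, by 0.7 kcal/mol: the two values count as about the same; both barriers are in electronic energy in the gas phase. Next, set against B3LYP-D3(BJ)/def2-SVP, PBE0-D3(BJ)/def2-SVP//B3LYP-D3(BJ)/def2-SVP lowers the barrier, counted from the reactant at its lowest located minimum, by 4.6 kcal/mol; both barriers are in electronic energy in the gas phase. Finally, set against B3LYP-D3(BJ)/def2-SVP, ωB97X-D/def2-TZVP//B3LYP-D3(BJ)/def2-SVP lowers the barrier, counted from the reactant at its lowest located minimum, by 6.8 kcal/mol; both barriers are in electronic energy in the gas phase.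

So when you quote a barrier for this step, name its zero and its level alongside it.

Where, then, does the step lead? The path ends with a 4.1 kcal/mol reaction energy in electronic energy between the minima at the two ends of the path at B3LYP-D3(BJ)/def2-SVP in the gas phase. The step has a -10.4 kcal/mol reaction energy in electronic energy between the minima at the two ends of the path at ωB97M-V/def2-TZVP//B3LYP-D3(BJ)/def2-SVP in the gas phase.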